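`O=[N+]([O-])c1cccc([C@:6]2(C(F)(F)F)[CH2:8][C:4](=O)[O:5]2)c1`

A: The bonds to name are C8-C6 and O5-C4, in `O=[N+]([O-])c1cccc([C@:6]2(C(F)(F)F)[CH2:8][C:4](=O)[O:5]2)c1>>O=[C:4]=[CH2:8].O=[N+]([O-])c1cccc([C:6](C(F)(F)F)=[O:5])c1`: both break.
B: What is left on C6 and on C4?
A: C6 keeps the trifluoromethyl group and the ring with the nitro group, and C6-O5 rises to a double bond. C4 keeps its carbonyl oxygen, and C8-C4 rises to a double bond.
B: The drawn reactant is a four-membered ring, and the right side holds two molecules. What do we call this?
A: The step drawn here, read from left to right, is a [2+2] cycloreversion of a beta-lactone to a ketene and a carbonyl compound.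
B: How high is the saddle point of this step, then? And which number is the barrier, when the kind of energy and the starting point of the count can each be chosen?
A: Take one convention: the level is ωB97M-V/def2-TZVP//B3LYP-D3(BJ)/def2-SVP in the gas phase and the energies are given in electronic energy, unless something else is named; a barrier is counted from the reactant at its lowest located minimum. The step faces a 57.4 kcal/mol barrier in electronic energy above the reactant at its lowest located minimum at ωB97M-V/def2-TZVP//B3LYP-D3(BJ)/def2-SVP in the gas phase.
B: And with zero-point energy added to the bare electronic energy?
A: The climb comes out as a 54.6 kcal/mol barrier in electronic energy with zero-point energy above the reactant at its lowest located minimum at ωB97M-V/def2-TZVP//B3LYP-D3(BJ)/def2-SVP in the gas phase.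
B: Enthalpy next?
A: The step needs a 55.0 kcal/mol barrier in enthalpy above the reactant at its lowest located minimum at ωB97M-V/def2-TZVP//B3LYP-D3(BJ)/def2-SVP in the gas phase.
B: Now free energy, with every mode treated as harmonic.
A: Here the climb is a 54.2 kcal/mol barrier in free energy (harmonic, 1 atm) above the reactant at its lowest located minimum at ωB97M-V/def2-TZVP//B3LYP-D3(BJ)/def2-SVP in the gas phase.
B: What changes if the low modes go the way of Grimme?
A: The calculation has a 54.1 kcal/mol barrier in free energy (low modes after Grimme, 1 atm) above the reactant at its lowest located minimum at ωB97M-V/def2-TZVP//B3LYP-D3(BJ)/def2-SVP in the gas phase.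
B: And the standard state?
A: A standard state names the reference concentration or pressure to which a free energy belongs, and for dissolved molecules that reference is a fixed concentration. On that reference the step has a 54.1 kcal/mol barrier in free energy (low modes after Grimme, 1 M) above the reactant at its lowest located minimum at ωB97M-V/def2-TZVP//B3LYP-D3(BJ)/def2-SVP in the gas phase.
B: From where is all of this counted? The left side holds one molecule.
A: The path has a minimum of its own at the reactant end, and from there the climb is a 57.4 kcal/mol barrier in electronic energy above the minimum at the reactant end of the path at ωB97M-V/def2-TZVP//B3LYP-D3(BJ)/def2-SVP in the gas phase.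
B: Where does the step lead?
A: The path ends with a reaction energy of 25.4 kcal/mol in electronic energy between the minima at the two ends of the path at B3LYP-D3(BJ)/def2-SVP in the gas phase. The step has a reaction energy of 28.6 kcal/mol in electronic energy between the minima at the two ends of the path at ωB97M-V/def2-TZVP//B3LYP-D3(BJ)/def2-SVP in the gas phase.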